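`C/[C:7](O)=[C:2](/O)[C:4](N)=[O:9]`

Four atoms, C7, C2, C4 and O9, make up the ring in which the bonds change at the transition state of this step: `C/[C:7](O)=[C:2](/O)[C:4](N)=[O:9]>>C[C:7]1(O)[O:9][C:4](N)=[C:2]1O`. In this step, as in every member of its class, a carbon-oxygen bond forms, a carbon-carbon single bond becomes a double bond, a carbon-carbon double bond becomes a single bond and a carbon-oxygen double bond becomes a single bond; the members are steps that start from one molecule, all from a public data set and recomputed here. Membership goes by the changing bonds and by which of them share an atom, not by what else the molecule bears; the largest member has 8 non-hydrogen atoms.

The starting molecule is an open chain of four carbons that ends in a primary amide. At the far end of the chain a methyl group is bonded to C7. C7 also bears a hydroxyl group and is joined by a double bond to C2, which bears a hydroxyl group of its own. C2 is joined by a single bond to C4, the amide carbon, and C4 carries an amino group and the doubly bonded oxygen O9. In this molecule C7 and O9 stand at the two ends of the reacting chain, with no bond between them. C7-O9 forms, joining those two ends. C2-C7 drops to a single bond, C2-C4 rises to a double bond, and C4-O9 drops to a single bond. New in the product is a four-membered ring of three carbons and one oxygen: C7 now bears four single bonds, to the methyl group, the hydroxyl group, O9 and C2; O9 is an ether oxygen between C7 and C4; and the ring's double bond carries the amino group on C4 and the hydroxyl group on C2.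

In this class one molecule passes through the saddle point; level, geometries and harmonic frequencies: B3LYP-D3(BJ)/def2-SVP, gas phase; both barriers count from the minimum at the reactant end of the path. The zero-point energy is the vibrational energy left at absolute zero; the saddle point's share less the starting point's is added to the electronic barrier. The electronic barrier of this step, 57.2 kcal/mol, becomes 56.5 kcal/mol with zero-point energy: the correction amounts to -0.7 kcal/mol. -0.9 kcal/mol is the median correction over 108 of the class's steps, and -1.6 kcal/mol to -0.3 kcal/mol holds four in five of them; the step told here lies inside that range. To estimate a further step of this class, take 0.9 kcal/mol off its electronic barrier and expect to be within 0.7 kcal/mol, as for at least four in five counted steps. Here: 57.2 kcal/mol less 0.9 kcal/mol leaves 56.3 kcal/mol, against 56.5 kcal/mol computed: 0.2 kcal/mol apart, inside the margin.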